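Look at the two molecules on the board, and start with what you can read off them. Here is the first, `C[n:8]1[n:7][n:3][c:9](-c2cccc(C#N)c2)[n:1]1`, and here is the second, `COc1cccc(-[c:9]2[n:3][n:7][n:8](C)[n:1]2)c1`. Each is a five-membered ring of four nitrogens and one carbon. A methyl group sits on N8, and C9, the only ring carbon, carries a phenyl ring. N1 sits between C9 and N8, while N3 and N7 form the stretch on the other side. What separates the two molecules? One group on the phenyl ring, at the meta position: a cyano group in the first, a methoxy group in the second. That group sits on no reacting atom and next to none; it stands further off. The phenyl ring lies between it and C9.

Now the reaction, drawn for the cyano case: `C[n:8]1[n:7][n:3][c:9](-c2cccc(C#N)c2)[n:1]1>>C[N-:8][N+:1]#[C:9]c1cccc(C#N)c1.[N:7]#[N:3]`. Read it through. Two bonds break, C9-N3 and N8-N7. N3 and N7 leave as dinitrogen. A chain stays behind in which N1 links C9 to N8, drawn with a triple bond between C9 and N1, a positive charge on N1 and a negative charge on N8.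

What would you predict from the structures alone? The forecaster pictured the negative charge going to N8 and C9 passing through an electron-poor state. It reasoned that a group drawing density from the ring should make this step harder, and that a donor should ease it. The forecaster judged the cyano group the stronger acceptor of the two. It concluded that the 3-methoxyphenyl member should have the lower barrier. It reasoned that a meta group should couple only weakly to C9, and that the gap should stay small.

Barriers are counted from the minimum at the reactant end of the path; unless something else is named they are given in electronic energy, in the gas phase, at ωB97M-V/def2-TZVP//B3LYP-D3(BJ)/def2-SVP. Take the order of the two members: the blind forecast that the 3-methoxyphenyl member would have the lower barrier holds: the barrier in electronic energy above the minimum at the reactant end of the path at ωB97M-V/def2-TZVP//B3LYP-D3(BJ)/def2-SVP in the gas phase for the 3-methoxyphenyl member, 51.8 kcal/mol, is lower than that for the 3-cyanophenyl member, 52.9 kcal/mol. The blind forecast of 1.0 kcal/mol for the gap by which the 3-methoxyphenyl member would lie below the other, both barriers taken in electronic energy above the minimum at the reactant end of the path at ωB97M-V/def2-TZVP//B3LYP-D3(BJ)/def2-SVP in the gas phase, came out 0.1 kcal/mol too small, which counts as a hit. In the calculation itself, the barrier in electronic energy above the minimum at the reactant end of the path at ωB97M-V/def2-TZVP//B3LYP-D3(BJ)/def2-SVP in the gas phase of the 3-methoxyphenyl member lies 1.1 kcal/mol below that of the 3-cyanophenyl member.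

What do the two transition states look like? Bond orders are Wiberg bond orders in the IAO basis, at B3LYP-D3(BJ)/def2-SVP. The group stands on the ring attached to C9. The bond to ask about is C9-N3, and then the remote N8-N7. At the saddle point you find C9-N3 at 1.83 Å and N8-N7 at 2.18 Å at the transition state of the 3-cyanophenyl member. Beside it stands C9-N3 at 1.83 Å and N8-N7 at 2.14 Å at the transition state of the 3-methoxyphenyl member. The two members are about the same in the C9-N3 distance, the share of its change in bond order that C9-N3 has made and the share of its change in bond order that N8-N7 has made, all at the transition state. What differs is N8-N7: N8-N7 at the transition state of the 3-cyanophenyl member, 2.18 Å, is longer than that bond at the transition state of the 3-methoxyphenyl member, 2.14 Å.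

Where on the path do these saddle points stand? The transition state is late in both members.

And where does the step end? In the calculation, the reaction energy in electronic energy between the minima at the two ends of the path at ωB97M-V/def2-TZVP//B3LYP-D3(BJ)/def2-SVP in the gas phase for the 3-cyanophenyl member, 28.7 kcal/mol, is higher than that for the 3-methoxyphenyl member, 27.2 kcal/mol.

How far does the effect depend on the method? The calculation also gives a barrier for the 3-cyanophenyl member of 44.8 kcal/mol in electronic energy above the minimum at the reactant end of the path at B3LYP-D3(BJ)/def2-SVP in the gas phase. Next to it stands a barrier for the 3-methoxyphenyl member of 44.1 kcal/mol in electronic energy above the minimum at the reactant end of the path at B3LYP-D3(BJ)/def2-SVP in the gas phase.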